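Look at what sits around the reacting atoms in `CC(=O)OC[C:7](=[CH2:3])[CH-:1][N+:2]#[C:6]C>>CC(=O)OC[C:7]1=[CH:1][N:2]=[C:6](C)[CH2:3]1`. The step drawn here, read from left to right, is a 1,5-electrocyclisation of a C-vinyl nitrile ylide. Which groups do you find there? C6 carries a methyl group and is joined to N2 by a triple bond. N2 bears the formal positive charge, and its other neighbour, C1, bears the formal negative charge and one hydrogen. C1 is bonded to C7, and C7 holds a methylene end, C3, through a double bond. C7 also carries a side chain: a methylene group linked through oxygen to an acetyl group, which makes an acetate ester. What must change? C3 and C6 are the two ends of the chain C3, C7, C1, N2, C6, and the new bond C6-C3 forms between them. C7-C3 drops to a single bond, C1-C7 rises to a double bond, and C6-N2 goes from a triple to a double bond. And the product? It is `CC(=O)OC[C:7]1=[CH:1][N:2]=[C:6](C)[CH2:3]1`, a neutral five-membered ring in which C3 is the methylene between C6 and C7. Measured from the reactant at its lowest located minimum, the two barriers share one level, B3LYP-D3(BJ)/def2-SVP in the gas phase, which also gave geometries and harmonic frequencies; in this class one molecule passes through the saddle point. The energy that vibrations keep at absolute zero, the zero-point energy, differs between starting point and saddle point: that difference is added to the electronic barrier. This step has an electronic barrier of 16.1 kcal/mol; with zero-point energy it stands at 15.5 kcal/mol: a correction of -0.6 kcal/mol. In the 73 steps counted for this class the median correction is -0.5 kcal/mol, four in five from -0.6 kcal/mol to -0.3 kcal/mol; this step's correction lies at the lower end of that range. Taking 0.5 kcal/mol off the electronic barrier of each of these steps gave the one with zero-point energy to within 0.2 kcal/mol in at least four cases in five: the margin to keep. Here: 15.6 kcal/mol with the median correction, 15.5 kcal/mol by the calculation: 0.1 kcal/mol apart, inside the margin.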